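The question: which bonds change in the step `CC[c:9]1nc[cH:5][n:7][n:3]1.Fc1cccc([C:8]#[CH:1])c1>>CC[c:9]1nc[cH:5][cH:1][c:8]1-c1cccc(F)c1.[N:7]#[N:3]`, and what does the calculation say of its barrier? The bonds to be made are C9-C8 and C5-C1, and the bonds to be broken are C9-N3 and N7-C5. The step drawn here, read from left to right, is a Diels-Alder reaction of a triazine or pyridazine with an alkyne in which dinitrogen leaves in the same kinetic step. From the saddle point the path followed at this level leads down to the aromatic ring and dinitrogen and passes the bicyclic adduct's geometry without stopping at a minimum. One reactant, `CC[c:9]1nc[cH:5][n:7][n:3]1`, is a triazine, a six-membered ring of three nitrogen atoms and three carbon atoms. N3 and N7 are neighbours in this ring, with N3 bonded to C9 and N7 bonded to C5. C9 carries an ethyl group and stands between N3 and the third ring nitrogen, which bears no label. C5 carries a hydrogen and is bonded to the one unlabelled ring carbon, which also carries a hydrogen. The other reactant, `[CH:1]#[C:8]c1cccc(F)c1`, is a terminal alkyne: C1 carries a hydrogen, and C8 carries a phenyl ring with a fluorine at the position meta to the alkyne. The ring of `CC[c:9]1nc[cH:5][cH:1][c:8]1-c1cccc(F)c1` is a pyridine, and its six ring atoms are C9, C8, C1, C5, the unlabelled carbon and the unlabelled nitrogen. C8-C1, a triple bond in the alkyne, is a ring bond of this pyridine. N3-N7, a ring bond in the triazine, is the triple bond of the departing dinitrogen, `N#N`. Each barrier stands above the separated molecules; all barriers rest on electronic energies from B3LYP-D3(BJ)/def2-SVP; every structure stays as optimised in the gas phase; a solvent model changes the energy alone. The barrier of this step is 19.3 kcal/mol in a conductor-like polarizable continuum model of acetonitrile, 20.1 kcal/mol in the SMD (solvation model based on density) continuum model of acetonitrile; that makes a shift of +0.8 kcal/mol. Taking the 208 counted steps of the class together, the median of the shifts is +0.9 kcal/mol, and +0.4 kcal/mol to +1.4 kcal/mol is the span of eight in ten; this step is one of the counted; it lies within that span. Where a further step of this class comes in, the estimate of the barrier in the SMD model of acetonitrile is the value in the conductor-like model of acetonitrile plus 0.9 kcal/mol, in most cases within 0.5 kcal/mol, the farthest that the span runs from its median; the margin speaks of the shift alone and leaves open whether either model is right; at 0.5 kcal/mol the margin is over half of the median's 0.9 kcal/mol: the rule says which way the barrier shifts rather than how far. Taking this step as the case, 19.3 kcal/mol plus 0.9 kcal/mol is 20.2 kcal/mol; the calculation in the SMD model of acetonitrile gives 20.1 kcal/mol, and that leaves 0.1 kcal/mol, inside the margin; the barrier in the conductor-like model of acetonitrile, left as it is, lies 0.8 kcal/mol from the value computed in the SMD model of acetonitrile.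

How often such an estimate holds was counted on some computed cases of the class; for further cases it may hold less often.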